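`COC(=O)C[C@:6]1(C)[CH2:1][O:2][C:4]1=O`

Go round the ring one atom at a time. C6 is a quaternary carbon: it carries a methyl group and a methylene arm that ends in the ester group, and it is joined to C1 and C4 in the ring. C1 is a plain methylene between C6 and the ring oxygen O2. C4 is the lactone carbonyl carbon, bonded to O2 and C6. So the ring has four atoms, and the ester group sits on the arm, outside it.

Here is the step as drawn: `COC(=O)C[C@:6]1(C)[CH2:1][O:2][C:4]1=O>>COC(=O)C[C:6](C)=[C:4]=O.[CH2:1]=[O:2]`.

As drawn, from left to right, this step is a [2+2] cycloreversion of a beta-lactone to a ketene and a carbonyl compound.

Reading across the arrow, C6-C1 breaks and O2-C4 breaks. C6-C4 rises to a double bond, and C1-O2 rises to a double bond. The methylene and the ring oxygen leave as `C=O`, and the rest stays in one piece as the ketene `COC(=O)CC(C)=C=O`.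

The saddle point and the minima on both sides were optimised at B3LYP-D3(BJ)/def2-SVP in the gas phase. Every other level here is a single point on those same structures. How high is the saddle point above the lactone? What does the right-hand side cost? And how far does each number differ from level to level?

First the bookkeeping: energies are given in electronic energy at B3LYP-D3(BJ)/def2-SVP in the gas phase, unless something else is named, and a barrier is counted from the reactant at its lowest located minimum. Getting to the saddle point costs a barrier of 61.7 kcal/mol in electronic energy above the reactant at its lowest located minimum at B3LYP-D3(BJ)/def2-SVP in the gas phase. For the two products on the right, the calculation has a reaction energy of 40.6 kcal/mol in electronic energy between the separate, relaxed molecules of the two sides at B3LYP-D3(BJ)/def2-SVP in the gas phase.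

Now for the single points, starting with M06-2X/6-311+G(d,p). Getting to the saddle point here takes a barrier of 66.5 kcal/mol in electronic energy above the reactant at its lowest located minimum at M06-2X/6-311+G(d,p)//B3LYP-D3(BJ)/def2-SVP in the gas phase. The products come with a reaction energy of 40.7 kcal/mol in electronic energy between the separate, relaxed molecules of the two sides at M06-2X/6-311+G(d,p)//B3LYP-D3(BJ)/def2-SVP in the gas phase. In electronic energy in the gas phase, the change from B3LYP-D3(BJ)/def2-SVP to M06-2X/6-311+G(d,p)//B3LYP-D3(BJ)/def2-SVP raises the barrier, counted from the reactant at its lowest located minimum, by 4.7 kcal/mol.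

The next level changes the basis set. The climb to the saddle point comes out as a barrier of 66.0 kcal/mol in electronic energy above the reactant at its lowest located minimum at M06-2X/def2-TZVP//B3LYP-D3(BJ)/def2-SVP in the gas phase. On the product side there is a reaction energy of 40.6 kcal/mol in electronic energy between the separate, relaxed molecules of the two sides at M06-2X/def2-TZVP//B3LYP-D3(BJ)/def2-SVP in the gas phase. In electronic energy in the gas phase, the change from B3LYP-D3(BJ)/def2-SVP to M06-2X/def2-TZVP//B3LYP-D3(BJ)/def2-SVP raises the barrier, counted from the reactant at its lowest located minimum, by 4.3 kcal/mol.

The last level keeps that basis set. For the saddle point, the computed figure is a barrier of 67.9 kcal/mol in electronic energy above the reactant at its lowest located minimum at ωB97X-D/def2-TZVP//B3LYP-D3(BJ)/def2-SVP in the gas phase. The two products stand at a reaction energy of 41.1 kcal/mol in electronic energy between the separate, relaxed molecules of the two sides at ωB97X-D/def2-TZVP//B3LYP-D3(BJ)/def2-SVP in the gas phase. In electronic energy in the gas phase, the change from B3LYP-D3(BJ)/def2-SVP to ωB97X-D/def2-TZVP//B3LYP-D3(BJ)/def2-SVP raises the barrier, counted from the reactant at its lowest located minimum, by 6.2 kcal/mol.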